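`c1ccc(O[C@@H:9]2[CH:3]=[CH:5][CH2:1]2)cc1>>c1ccc(O/[CH:9]=[CH:3]/[CH:5]=[CH2:1])cc1`

`c1ccc(C[C@H:9]2[CH:3]=[CH:5][CH2:1]2)cc1>>c1ccc(C/[CH:9]=[CH:3]/[CH:5]=[CH2:1])cc1`

One class holds both reactions shown: taken from left to right as drawn, either one is an electrocyclic ring opening of a cyclobutene.

The single change between the two structures is the group on C9: a phenoxy group in the phenoxy member, a benzyl group in the benzyl member. An oxygen atom links C9 to the benzene ring in the phenoxy member, and a methylene carbon takes the place of that oxygen in the benzyl member. On the left-hand side of each reaction stands a four-membered carbon ring made up of C9, C3, C5 and C1, with a double bond between C3 and C5. On the right-hand side stands an open chain of those four carbons, with the group on the chain end C9 and a methylene end at C1. Both members change the same bonds. C9-C1 breaks, and the ring is gone. C9-C3 rises to a double bond. C5-C1 rises to a double bond. C3-C5 drops to a single bond. On both sides the linking atom of the group is bonded to C9, an atom whose bonds change, and the benzene ring lies one atom further off.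

Either member's reaction energy is a difference between the reactant and the product, each at its lowest located minimum: right-hand side less left-hand side; only the medium changes; the reaction energies stay electronic and at B3LYP-D3(BJ)/def2-SVP; structures are not part of the comparison: reactants and products are the gas-phase ones in both media; two reaction energies within 1.0 kcal/mol of each other are too close to call; otherwise the more negative one is named as the lower. The phenoxy member's reaction energy in the gas phase amounts to -14.1 kcal/mol, the benzyl member's to -12.9 kcal/mol; the two differ by 1.2 kcal/mol, with the phenoxy member the lower. The reaction energies in a conductor-like polarizable continuum model of acetonitrile are -14.3 kcal/mol (the phenoxy member) and -13.7 kcal/mol (the benzyl member): a difference of 0.6 kcal/mol, too close to call. The difference, the benzyl member's reaction energy less the phenoxy member's, is itself a reaction energy: that of a formal exchange, the benzyl member's reaction run forwards and the phenoxy member's run backwards. Between the gas phase and the conductor-like model of acetonitrile the shifts in reaction energy are -0.2 kcal/mol for the phenoxy member, -0.8 kcal/mol for the benzyl member; that takes the difference from +1.2 kcal/mol to +0.6 kcal/mol: a change of 0.6 kcal/mol. For 177 pairs from 120 reactions of the class, the median sizes are 0.6 kcal/mol for the shift of a reaction energy and 0.3 kcal/mol for the change of a difference; in eight pairs out of ten the change stays at 0.7 kcal/mol or less; 114 pairs can be ranked in the gas phase, and in the conductor-like model of acetonitrile the ranking is unchanged in 107, reversed in none and lost, as too close, in 7; this pair was itself counted. Looking ahead to the next pair of this class, take the difference in the conductor-like model of acetonitrile to be its value in the gas phase: within 0.7 kcal/mol of that value eight times out of ten; the lower member stays the lower in 107 of 114 pairs that can be ranked; for a single reaction energy the median shift is 0.6 kcal/mol, two times the difference's 0.3 kcal/mol or more; the 0.7 kcal/mol reflects how the differences scatter, not how accurate the continuum model is. This pair: a change of 0.6 kcal/mol in the difference, within the 0.7 kcal/mol that covers eight pairs in ten; in the gas phase the lower reaction energy belongs to the phenoxy member; in the conductor-like model of acetonitrile the call is too close.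

How often such an estimate holds was counted on some computed cases of the class; for further cases it may hold less often.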